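Student: Which bonds have to be made and which have to be broken in `FC(F)CC[S@@H+:2][SiH2-:6]>>FC(F)CC[S:2][SiH3:6]`?

Tutor: Si6-H2 has to be made and S2-H2 has to be broken. As drawn, from left to right, this step is a shift of a hydrogen from sulfur to silicon in the Lewis adduct of a silylene with a single thiol molecule, the second half of the insertion into the S-H bond, computed in the gas phase. The reactant is one neutral molecule with two opposite formal charges on neighbouring atoms: a positive charge on S2 and a negative charge on Si6. In that molecule S2 has three bonds, one of them to H2, and carries a three-carbon chain that ends in a difluoromethyl group. Si6 has three bonds as well, two of them to unnamed hydrogens. The drawing gives S2 a defined configuration on the left, and on the right S2 bears no such mark. The product is also one neutral molecule, with no formal charge on any atom. In it S2 has two bonds, and Si6 has four, with the former H2 as its third hydrogen.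

Each reaction energy is the difference between the reactant and the product, each at its lowest located minimum: what the product side has, less what the reactant side has; the level is B3LYP-D3(BJ)/def2-SVP in the gas phase, for geometries and harmonic frequencies too; the class is one in which one molecule becomes another. This step's reaction energy: -44.4 kcal/mol in electronic energy, -43.6 kcal/mol with zero-point energy; the correction is +0.8 kcal/mol. With the count of molecules unchanged no vibration is won from free motion or lost to it; each vibration holds zero-point energy even at absolute zero, and the correction comes from how stiff the vibrations are on either side. For the 17,607 computed steps of whatever class in which one molecule becomes another, the largest with 26 non-hydrogen atoms, the correction has a median of 0.0 kcal/mol, and four in five lie between -0.9 kcal/mol and +1.9 kcal/mol; for any such step of a class not counted here the rule by the count of molecules lets the electronic reaction energy stand as the estimate; margin 1.9 kcal/mol. For the 141 steps counted in this class alone the correction has a median of +0.8 kcal/mol and spans +0.7 kcal/mol to +1.0 kcal/mol in four cases of five; the step told here stands inside that range. The class's rule gives a further step's reaction energy with zero-point energy as its electronic reaction energy plus 0.8 kcal/mol, and its margin is 0.2 kcal/mol (how far that range reaches from its median: at least four in five of the counted steps stay within that margin); the two margins come from how far the corrections scatter; the error of the level itself is in neither. On this step the rule by the count of molecules adds nothing: -44.4 kcal/mol against -43.6 kcal/mol computed, 0.8 kcal/mol apart, inside the count's margin of 1.9 kcal/mol. The class's rule on this step: -44.4 kcal/mol plus 0.8 kcal/mol gives -43.6 kcal/mol, which is the computed value to the tenth; of the two the class's rule lands nearer.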